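`COC[CH2:4][S:7][S@:3](C(C)C)=[O:5]`

A methoxymethyl group sits on C4, the carbon that bears H4, and an isopropyl group sits on S3, the sulfur that bears O5: `COC[CH2:4][S:7][S@:3](C(C)C)=[O:5]>>COC[CH:4]=[S:7].CC(C)[S:3][OH:5]`.

The step drawn here, read from left to right, is a syn elimination of a thiosulfinate over five centres, giving a thiocarbonyl compound and a sulfenic acid.

What has to change? H4-C4 breaks, H4-O5 forms and S7-S3 breaks, while C4-S7 rises to a double bond and S3-O5 drops to a single bond. The reacting atoms form a ring of five atoms at the transition state.

What could the structures alone suggest about the height of the barrier? The forecaster reasoned that both groups would do little electronically. It reasoned that the barrier would be governed mostly by the cost of breaking a carbon-hydrogen bond while a weak carbon-sulfur pi bond would be only partly formed. It expected a barrier somewhat above that of the carbon analogue. On the energy of the whole step, the forecaster reasoned that a strong carbon-hydrogen bond and a sulfur-sulfur bond would be traded for an oxygen-hydrogen bond and a weak thiocarbonyl pi bond. It expected a clearly uphill step because it thought the thiocarbonyl product an unstable species.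

A number needs a convention first: unless the sentence names something else, read every energy as electronic energy at ωB97M-V/def2-TZVP on geometries from B3LYP-D3(BJ)/def2-SVP in the gas phase and every barrier as measured from the reactant at its lowest located minimum.

How high does the saddle point stand? The calculation finds a 28.9 kcal/mol barrier in electronic energy above the reactant at its lowest located minimum at ωB97M-V/def2-TZVP//B3LYP-D3(BJ)/def2-SVP in the gas phase. The blind forecast of 33.0 kcal/mol for the barrier in electronic energy above the reactant at its lowest located minimum at ωB97M-V/def2-TZVP//B3LYP-D3(BJ)/def2-SVP in the gas phase was 4.1 kcal/mol too high.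

Is bare electronic energy the right quantity to quote? With zero-point energy, the step shows a 25.2 kcal/mol barrier in electronic energy with zero-point energy above the reactant at its lowest located minimum at ωB97M-V/def2-TZVP//B3LYP-D3(BJ)/def2-SVP in the gas phase. The enthalpy of activation is the difference in enthalpy between the transition state and the reactant, which counts the thermal energy of both as well as their electronic and zero-point energy. For this quantity the computed value is a 25.1 kcal/mol barrier in enthalpy above the reactant at its lowest located minimum at ωB97M-V/def2-TZVP//B3LYP-D3(BJ)/def2-SVP in the gas phase.

And the free energy? The harmonic treatment brings a 25.0 kcal/mol barrier in free energy (harmonic, 1 atm) above the reactant at its lowest located minimum at ωB97M-V/def2-TZVP//B3LYP-D3(BJ)/def2-SVP in the gas phase. The low modes, handled apart, bring a 25.2 kcal/mol barrier in free energy (low modes after Grimme, 1 atm) above the reactant at its lowest located minimum at ωB97M-V/def2-TZVP//B3LYP-D3(BJ)/def2-SVP in the gas phase. What of the standard state? Next stands a 25.0 kcal/mol barrier in free energy (harmonic, 1 M) above the reactant at its lowest located minimum at ωB97M-V/def2-TZVP//B3LYP-D3(BJ)/def2-SVP in the gas phase, and beside it a 25.2 kcal/mol barrier in free energy (low modes after Grimme, 1 M) above the reactant at its lowest located minimum at ωB97M-V/def2-TZVP//B3LYP-D3(BJ)/def2-SVP in the gas phase.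

From where does the count begin? The path has a starting minimum of its own. Counted from there, the step has a 27.9 kcal/mol barrier in electronic energy above the minimum at the reactant end of the path at ωB97M-V/def2-TZVP//B3LYP-D3(BJ)/def2-SVP in the gas phase.

Where does the step lead? The step has a reaction energy of 23.6 kcal/mol in electronic energy between the separate, relaxed molecules of the two sides at ωB97M-V/def2-TZVP//B3LYP-D3(BJ)/def2-SVP in the gas phase. The blind forecast of 15.0 kcal/mol for the reaction energy in electronic energy between the separate, relaxed molecules of the two sides at ωB97M-V/def2-TZVP//B3LYP-D3(BJ)/def2-SVP in the gas phase was 8.6 kcal/mol too low. The path has a reaction energy of 19.4 kcal/mol in electronic energy between the minima at the two ends of the path at ωB97M-V/def2-TZVP//B3LYP-D3(BJ)/def2-SVP in the gas phase. The same path has a reaction energy of 10.9 kcal/mol in electronic energy between the minima at the two ends of the path at B3LYP-D3(BJ)/def2-SVP in the gas phase.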